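Take the drawing and ask what sits on the reacting atoms: `[CH3:4][OH:5].C1CC1[N:8]=[CH2:7]>>[CH2:4]=[O:5].C1CC1[NH:8][CH3:7]`. As drawn, from left to right, this step is an uncatalysed transfer of two hydrogens from an alcohol to an imine. What do you find on the left? One molecule is methanol, `[CH3:4][OH:5]`: its hydroxyl group is O5 with H5, and C4 carries H4 and two further hydrogens. The other is the imine `[CH2:7]=[N:8]C1CC1`: C7 is a methylene end, and N8 bears a cyclopropyl group. And on the right? You find formaldehyde, `[CH2:4]=[O:5]`, and the amine `[CH3:7][NH:8]C1CC1`, where N8 carries the former H5, the cyclopropyl group and a methyl group, which is C7 with H4 added. Which bonds are new? H4-C7 and H5-N8 form. Which are gone? H4-C4 and O5-H5 break. What of the heavy atoms? C4-O5 rises to a double bond, and C7-N8 drops to a single bond. Reaction energies are differences between the separate, relaxed molecules of the two sides; the two levels differ in how the energy is computed, not in the structures: the geometries are those of B3LYP-D3(BJ)/def2-SVP; the comparison is of electronic energies in the gas phase. At B3LYP-D3(BJ)/def2-SVP this step's reaction energy is -3.4 kcal/mol; at ωB97M-V/def2-TZVP it is -2.2 kcal/mol: the reaction energy shifts by +1.2 kcal/mol. Among the 168 steps counted for this class, the median shift is +1.7 kcal/mol, with eight of ten between +0.2 kcal/mol and +2.8 kcal/mol; among those counted, this step lies inside that span. As to a further step of the class, add 1.7 kcal/mol to its reaction energy at B3LYP-D3(BJ)/def2-SVP to estimate the one at ωB97M-V/def2-TZVP; 1.5 kcal/mol is the margin (how far that span reaches from its median); what the margin covers is the shift's spread among the counted steps, not the error of either level. For this step the rule yields -3.4 kcal/mol plus 1.7 kcal/mol, that is -1.7 kcal/mol; at ωB97M-V/def2-TZVP the calculation gives -2.2 kcal/mol; the difference, 0.5 kcal/mol, is inside the margin.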